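What does this step do to its atoms, and what margin do I keep on its reaction energy?

Start with the groups in `N#C[C:4]1=[CH:9]C[CH:3]=[CH:1]1.C[CH:7]=[O:8]>>C[C@H:7]1[C@@H:9]2C[C@@H:3]([CH:1]=[C:4]2C#N)[O:8]1`. On the left, C4 of the ring carries a cyano group and stands next to the reacting carbon C9, and the reacting carbon C7 carries a methyl group and a hydrogen. As drawn, from left to right, this step is a hetero-Diels-Alder reaction of a diene with a heterodienophile.

The diene is `N#C[C:4]1=[CH:9]C[CH:3]=[CH:1]1`, a cyclopentadiene whose five-membered ring has the double bonds C9-C4 and C1-C3, and a methylene carbon links the diene ends C9 and C3. The heterodienophile is acetaldehyde, `C[CH:7]=[O:8]`, with its double bond C7-O8. The right side has one molecule, the bicycle `C[C@@H]1O[C@@H]2C=C(C#N)[C@H]1C2`.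

On that side C9-C7 forms, and C3-O8 forms. C7-O8 drops to a single bond, C9-C4 drops to a single bond, C1-C3 drops to a single bond, and C4-C1 rises to a double bond. C9 now carries C7, C4, a hydrogen and the methylene carbon. C3 carries O8, C1, a hydrogen and the methylene carbon. C7 carries O8, C9, the methyl group and a hydrogen. O8 links C3 and C7 as a ring ether oxygen, and the ring of C7, C9, C4, C1, C3 and O8 has six atoms, with the methylene carbon as a bridge across it.

All energies are electronic energies in the gas phase; each reaction energy is taken between the separate, relaxed molecules of the two sides; the two levels differ in how the energy is computed, not in the structures: the geometries are those of B3LYP-D3(BJ)/def2-SVP. The reaction energy of this step is -3.1 kcal/mol at B3LYP/def2-SVP, -9.8 kcal/mol at B3LYP-D3(BJ)/def2-SVP; that is a shift of -6.7 kcal/mol. Among the 648 steps counted for this class, the shift has a median of -6.7 kcal/mol, eight of ten from -8.3 kcal/mol to -5.1 kcal/mol; among those counted, this step lies inside that span. Given a further step of the class, the reaction energy at B3LYP-D3(BJ)/def2-SVP is estimated as the one at B3LYP/def2-SVP less 6.7 kcal/mol, give or take 1.6 kcal/mol (how far that span reaches from its median); it is the shift's spread that the margin measures: how near either level comes to the true value is another matter. On this step -3.1 kcal/mol less 6.7 kcal/mol gives -9.8 kcal/mol, which is the value computed at B3LYP-D3(BJ)/def2-SVP to the tenth.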